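`CC(=O)O/[C:7]([C:4](C)=[O:8])=[C:5](\C)[CH3:3]`

Read the drawing first. C7 carries the oxygen of the ester group and a double bond to C5. C5 carries two methyl groups, and one of them is C3, which holds H3. C7 also carries C4, the carbonyl carbon, which has a methyl group of its own and the oxygen O8. The reaction as drawn is `CC(=O)O/[C:7]([C:4](C)=[O:8])=[C:5](\C)[CH3:3]>>CC(=O)O/[C:7](=[C:4](\C)[OH:8])[C:5](C)=[CH2:3]`.

As drawn, from left to right, this step is a [1,5] sigmatropic shift of hydrogen from a methyl group, cis to the carbonyl group, to the oxygen of an enone or enal, giving a dienol.

So H3 moves from C3 to O8: H3-O8 forms and H3-C3 breaks. Around it the drawn double bonds shift: C3-C5 rises to a double bond, C7-C4 rises to a double bond, C5-C7 drops to a single bond and C4-O8 drops to a single bond.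

What would one expect from these structures alone? The forecaster reasoned that the bond from C3 to H3 was strong and that O8 had to lose its double bond. It expected both to weigh on the barrier. The forecaster judged that the dienol would be less stable than the ketone, so the transition state should lie late. The forecaster expected H3-C3 to begin stretching before H3-O8 became a bond. It pictured one cyclic transition state and a single continuous stage with no intermediate.

A note on the energies: unless something else is named, an energy here is an electronic energy at B3LYP-D3(BJ)/def2-SVP in the gas phase, and a barrier is counted from the minimum at the reactant end of the path. Likewise, bond orders are Wiberg bond orders in the IAO basis.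

Start with H3 and its two neighbours, C3 and O8. At 1% of the stretch of the path in which the bonds change the electronic energy at B3LYP-D3(BJ)/def2-SVP in the gas phase is 10.4 kcal/mol above the minimum at the reactant end of the path, with H3-O8 at 1.81 Å (bond order 0.05), H3-C3 at 1.10 Å (0.88).

Where does the transition state lie? The transition state comes at 42% of the stretch of the path in which the bonds change. The blind forecast that the transition state would be late does not hold: the two forming and breaking bonds have made 54% of their change in bond order at the transition state, on average: by that measure (under 40% early, over 60% late) it is central; where it lies on the way, in per cent of the stretch, is another measure.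

And the two bonds at H3, how do they stand there? H3-C3 and H3-O8 are about equally far along at the transition state. H3-C3 is half changed at 39% of the stretch of the path in which the bonds change, and H3-O8 is half changed at 41% of that stretch. Concerning the sequence, the blind forecast that H3-C3 would change before H3-O8 along the path stays open: the calculation does not settle it.

How high is the climb? The calculation gives a 31.8 kcal/mol barrier in electronic energy above the minimum at the reactant end of the path at ωB97M-V/def2-TZVP//B3LYP-D3(BJ)/def2-SVP in the gas phase. Beside it stands a 28.9 kcal/mol barrier in electronic energy above the minimum at the reactant end of the path at B3LYP-D3(BJ)/def2-SVP in the gas phase. The blind forecast of 37.0 kcal/mol for the barrier in electronic energy above the minimum at the reactant end of the path at B3LYP-D3(BJ)/def2-SVP in the gas phase came out 8.1 kcal/mol too high. As for the shape of the path, the blind forecast that the path would run in one stage holds: the path runs in one stage.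

Now look again at H3-O8 and H3-C3. At 98% of the stretch of the path in which the bonds change the electronic energy at B3LYP-D3(BJ)/def2-SVP in the gas phase is 17.1 kcal/mol above the minimum at the reactant end of the path, with H3-O8 at 0.98 Å (bond order 0.77), H3-C3 at 1.90 Å (0.07). The point at 98% of that stretch is not the path's end: its energy stands 3.6 kcal/mol above the minimum at the product end of the path. The step comes with a reaction energy of 13.5 kcal/mol in electronic energy between the minima at the two ends of the path at B3LYP-D3(BJ)/def2-SVP in the gas phase.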